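What do the drawn structures show? In the reactant `c1cncc([CH2:8]/[CH:5]=[CH:6]\[CH:1]=[CH2:9])c1`, C8 is a saturated carbon that carries the pyridine ring, the hydrogen H8 and the chain carbon C5. The chain runs from C5 through C6 and C1 to the terminal methylene carbon C9, with double bonds drawn at C5-C6 and C1-C9. In the product `c1cncc(/[CH:8]=[CH:5]\[CH:6]=[CH:1]/[CH3:9])c1`, the former H8 sits on C9, which has become a methyl group.

Which bonds must change? H8-C8 breaks and H8-C9 forms. C8-C5 rises to a double bond and C6-C1 rises to a double bond. C5-C6 drops to a single bond and C1-C9 drops to a single bond. The new double bond C8-C5 stands directly on the ring.

What would one expect for the energies? The forecaster reasoned that joining the diene to the ring and trading a terminal methylene for an internal alkene should release energy. It thought that a larger group on a cis double bond would cost something, but it expected the gain to outweigh that cost. For the barrier, the forecaster argued that the ring on C8 should spread out the character developing there and so bring the climb under that of an unsubstituted cis-diene. It reasoned that the release of energy would push the same way.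

On what footing are the numbers quoted? Throughout, energies are given in electronic energy at ωB97M-V/def2-TZVP//B3LYP-D3(BJ)/def2-SVP in the gas phase, unless something else is named, and a barrier is counted from the reactant at its lowest located minimum.

How high is the climb? For this hydrogen shift the calculation gives a barrier in electronic energy above the reactant at its lowest located minimum at ωB97M-V/def2-TZVP//B3LYP-D3(BJ)/def2-SVP in the gas phase that comes to 38.0 kcal/mol. The blind forecast of 31.0 kcal/mol for the barrier in electronic energy above the reactant at its lowest located minimum at ωB97M-V/def2-TZVP//B3LYP-D3(BJ)/def2-SVP in the gas phase lies 7.0 kcal/mol under the calculated value.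

What of the two ends of the step? The blind forecast of -7.0 kcal/mol for the reaction energy in electronic energy between the separate, relaxed molecules of the two sides at ωB97M-V/def2-TZVP//B3LYP-D3(BJ)/def2-SVP in the gas phase lies 4.7 kcal/mol under the calculated value.

What does the starting point do? Counting from the other zero yields a barrier in electronic energy above the minimum at the reactant end of the path at ωB97M-V/def2-TZVP//B3LYP-D3(BJ)/def2-SVP in the gas phase that comes to 35.8 kcal/mol.

What does the kind of energy do? With vibrations included, going from electronic energy to electronic energy with zero-point energy at B3LYP-D3(BJ)/def2-SVP in the gas phase lowers the barrier, counted from the reactant at its lowest located minimum, by 3.0 kcal/mol. One kind further on, going from electronic energy to enthalpy at B3LYP-D3(BJ)/def2-SVP in the gas phase lowers the barrier, counted from the reactant at its lowest located minimum, by 3.7 kcal/mol. The harmonic treatment leads to a barrier in free energy (harmonic, 1 atm) above the reactant at its lowest located minimum at ωB97M-V/def2-TZVP//B3LYP-D3(BJ)/def2-SVP in the gas phase that comes to 36.9 kcal/mol. Once the low modes are handled after Grimme, going from electronic energy to free energy (low modes after Grimme, 1 atm) at B3LYP-D3(BJ)/def2-SVP in the gas phase lowers the barrier, counted from the reactant at its lowest located minimum, by 1.8 kcal/mol.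

Which standard state is meant? The standard state of a free energy for dissolved species fixes every species at a concentration of one mole per litre in place of a pressure of one atmosphere. On that footing the saddle point has a barrier in free energy (low modes after Grimme, 1 M) above the reactant at its lowest located minimum at ωB97M-V/def2-TZVP//B3LYP-D3(BJ)/def2-SVP in the gas phase that comes to 36.2 kcal/mol.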